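How far does the barrier of the step below depend on the kind of calculation, does this step go with its class, and what allowance does a next step of that class need? As drawn, `CCC[CH2:4][C:7]Cl>>CCC/[CH:4]=[CH:7]\Cl`, the step has a chlorine atom on C7 and a propyl chain on C4, the carbon next to it. The step drawn here, read from left to right, is a 1,2-shift of hydrogen in a singlet carbene. The reactant `CCC[CH2:4][C:7]Cl` is an open, unbranched chain of five carbon atoms that ends in the carbene carbon C7. C7 is bonded to two atoms alone, C4 and the chlorine atom, and it carries no hydrogen. C4 is a methylene carbon: it bears the propyl chain, the hydrogen H4 and a second hydrogen, which stays where it is. The three carbons of the propyl chain carry no functional group. Neither species holds a ring or a formal charge, and reactant and product contain the same atoms. Three bonds change, all among the named atoms C4, C7 and H4. H4-C7 forms, H4-C4 breaks, and C4-C7 rises to a double bond, all in the same step. The chlorine atom keeps its bond to C7, and the propyl chain keeps its bond to C4; neither of these stands among the bonds that change. The product `CCC/[CH:4]=[CH:7]\Cl` is new in its carbon-carbon double bond: C4 now bears the propyl chain and one hydrogen, C7 bears the chlorine atom and the former H4, and as drawn the chlorine atom and the propyl chain stand on the same side of the double bond. Geometries from B3LYP-D3(BJ)/def2-SVP; on them electronic energies in the gas phase, barriers from the reactant at its lowest located minimum. At B3LYP/def2-SVP this step's barrier is 8.2 kcal/mol, at B3LYP-D3(BJ)/def2-SVP 8.5 kcal/mol: a move by +0.3 kcal/mol. The 117 steps of its class computed alike show +0.3 kcal/mol in the median for that change, eight of ten between 0.0 kcal/mol and +1.3 kcal/mol: this step lies inside that span. Between B3LYP/def2-SVP and B3LYP-D3(BJ)/def2-SVP the class's median move is small, +0.3 kcal/mol: on a next step of this class computed alike it is the allowance that counts: 1.0 kcal/mol around the barrier at B3LYP/def2-SVP with the median added, as in eight of ten or more of these steps. For this step the sum is 8.5 kcal/mol and the barrier at B3LYP-D3(BJ)/def2-SVP 8.5 kcal/mol: 0.0 kcal/mol apart, within the allowance; without the median added the miss is 0.3 kcal/mol; this step is itself among the 117 steps counted.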